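`C#C[CH:7]([CH:4]=C)[NH:1][CH:3]=O`

Take the bonds C3-C4, C4-C7, C3-N1 and C7-N1: which of them have to be made and which have to be broken in this reaction? Here it is as drawn: `C#C[CH:7]([CH:4]=C)[NH:1][CH:3]=O>>C=[CH:4][CH:3]=O.[H]/[N:1]=[CH:7]\C#C`. The class of this step gathers steps that start from one molecule, drawn from two public data sets and recomputed at one level, in each of which, as here, a carbon-carbon bond forms, a carbon-carbon bond breaks, a carbon-nitrogen bond breaks and a carbon-nitrogen single bond becomes a double bond. In the steps of one class the same bonds change and the same ones share an atom; the members have at most 10 non-hydrogen atoms.

What are you looking at? The reactant, `C#C[CH:7]([CH:4]=C)[NH:1][CH:3]=O`, is a formamide: its nitrogen N1 carries a formyl group, whose carbon C3 bears the carbonyl oxygen and one hydrogen. N1 also bears one hydrogen and is joined to C7. And what sits on C7? Besides N1, this saturated carbon bears one hydrogen, an ethynyl group and a vinyl group, which is attached through C4 and ends in a terminal methylene. Now answer the opening question. C3-C4 forms, joining the formyl carbon to the vinyl carbon. Two bonds break, C4-C7 and C3-N1, and C7-N1 rises to a double bond. At the saddle point the reacting atoms C3, C4, C7 and N1 form a ring of four atoms. What do you get at the far end? You get two molecules: `C=[CH:4][CH:3]=O`, propenal, in which C3 bears the vinyl group through the new C3-C4 bond, and `[H]/[N:1]=[CH:7]\C#C`, an imine, in which C7 is doubly bonded to N1.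

The two barriers told here count from the minimum at the reactant end of the path; in this class one molecule passes through the saddle point; all at B3LYP-D3(BJ)/def2-SVP, geometries and harmonic frequencies too, as an ideal gas at 298.15 K and 1 atm. Three terms lead from the electronic barrier to the free energy of activation: zero-point energy, thermal enthalpy, and minus the temperature times the entropy, each as a change. A correction of -2.5 kcal/mol leads from this step's barrier of 91.5 kcal/mol in electronic energy to 89.0 kcal/mol in free energy. 151 of this class's steps give a median correction of -3.0 kcal/mol; their middle four fifths span -4.1 kcal/mol to -1.5 kcal/mol; the step told here lies inside that range. To estimate a further step of this class, take 3.0 kcal/mol off its electronic barrier and expect to be within 1.5 kcal/mol, as for at least four in five counted steps. 91.5 kcal/mol less 3.0 kcal/mol leaves 88.5 kcal/mol; computed: 89.0 kcal/mol; the gap, 0.5 kcal/mol, lies inside the margin.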